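`C[SiH2:4][CH2:1]/[CH:5]=[CH:3]/c1ccc(F)cc1>>C[SiH2:4][C@H:3](c1ccc(F)cc1)[CH:5]=[CH2:1]`

`C[SiH2:4][CH2:1]/[CH:5]=[CH:3]/[N+](=O)[O-]>>C[SiH2:4][C@@H:3]([N+](=O)[O-])[CH:5]=[CH2:1]`

The two reactions drawn here belong to one class: read from left to right, each is a 1,3-silyl shift of an allylsilane.

In the 4-fluorophenyl member and the nitro member alike, the reactant has a silicon atom, Si4, that carries a methyl group and two hydrogens and is bonded to the methylene carbon C1. C1 is bonded to C5, and C5 is joined to C3 by a double bond, so an allyl chain runs from C1 through C5 to C3. In both reactions the new bond Si4-C3 forms and Si4-C1 breaks. C1-C5 rises to a double bond, and C5-C3 drops to a single bond. The one group that differs stands on C3, directly on the atom that gains the bond to silicon. In the 4-fluorophenyl member C3 is bonded to a carbon of a benzene ring whose fluorine stands on the opposite ring carbon; in the nitro member C3 is bonded to the nitrogen of a nitro group, drawn with a positive nitrogen and one negative oxygen. Each product has C3 as a saturated carbon bearing Si4, one hydrogen, its member's group and C5, and C5 and C1 form a terminal vinyl group.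

At 1.0 kcal/mol or less a gap counts as too close to call; either member's barrier starts from the reactant at its lowest located minimum; the numbers compared are electronic energies at B3LYP-D3(BJ)/def2-SVP; no structure is optimised anew in the solvent model: the geometries are the gas-phase ones. For the 4-fluorophenyl member the barrier in the gas phase is 47.9 kcal/mol, for the nitro member it is 42.6 kcal/mol; the nitro member's is the lower by 5.3 kcal/mol. In a conductor-like polarizable continuum model of acetonitrile the barrier is 46.8 kcal/mol for the 4-fluorophenyl member and 40.6 kcal/mol for the nitro member; the nitro member's is the lower by 6.2 kcal/mol. The barriers move by -1.1 kcal/mol for the 4-fluorophenyl member and by -2.0 kcal/mol for the nitro member between the gas phase and the conductor-like model of acetonitrile; the nitro member's barrier less the 4-fluorophenyl member's makes a gap of -5.3 kcal/mol before the change and of -6.2 kcal/mol after, a move of 0.9 kcal/mol. For the 257 pairs counted in this class, which 198 reactions make up, the median size of a barrier's move is 1.1 kcal/mol, that of a gap's move 0.3 kcal/mol; 0.9 kcal/mol or less is the move of eight gaps in ten; counted over the 166 pairs whose gap is called in the gas phase: the same order in the conductor-like model of acetonitrile in 160, the other order in none, too close to call in 6; the count takes in this pair too. As for a further pair of this class, the gap in the conductor-like model of acetonitrile is estimated as the gap in the gas phase, plus or minus 0.9 kcal/mol in eight cases of ten; a barrier by itself moves by 1.1 kcal/mol in the median, at least twice as far as a gap (0.3 kcal/mol); these numbers are on the change of medium alone, not on how true the continuum model is. The gap of this pair moves by 0.9 kcal/mol, which lies within the 0.9 kcal/mol that covers eight cases of ten; the order of the two holds, with the nitro member the lower in the gas phase as in the conductor-like model of acetonitrile.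

How often such an estimate holds was counted on some computed cases of the class; for further cases it may hold less often.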